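`C[Si](C)(C)[CH:5]=[N+:4]=[N-:9].C[C:7]#[C:6]Br`

Before any figure is quoted for this step, it is worth asking what has to happen to the atoms. Two bonds form: C5-C7 closes between the carbon that bears the silyl group and the methyl-bearing alkyne carbon, and N9-C6 closes between the terminal nitrogen and the carbon that carries bromine. The partners are `C[Si](C)(C)[CH:5]=[N+:4]=[N-:9]` and `C[C:7]#[C:6]Br`, and the product is `C[Si](C)(C)[C@H:5]1[N:4]=[N:9][C:6](Br)=[C:7]1C`. C5-N4 drops to a single bond, and the alkyne bond C7-C6 is drawn as a double bond in the product. At the saddle point the reacting atoms make a ring of five atoms.

How high is the barrier? That question cannot be answered until another is settled: a barrier in which kind of energy, counted from where, in which medium, by which method? The convention comes first: barriers are counted from the separated molecules; unless something else is named they are given in electronic energy, in the gas phase, at ωB97M-V/def2-TZVP//B3LYP-D3(BJ)/def2-SVP. Under that convention the computed climb is a 19.8 kcal/mol barrier in electronic energy above the separated molecules at ωB97M-V/def2-TZVP//B3LYP-D3(BJ)/def2-SVP in the gas phase.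

Is the pair of separated molecules the place from which to count? What does the count give from the other starting point? With the complex of the two partners as the start, the calculation finds a 24.0 kcal/mol barrier in electronic energy above the complex of the two partners at ωB97M-V/def2-TZVP//B3LYP-D3(BJ)/def2-SVP in the gas phase.

What do the same geometries yield when the method is changed? Side by side, the barrier in electronic energy above the separated molecules in the gas phase, always with the saddle point and the minima on both sides as optimised at B3LYP-D3(BJ)/def2-SVP, comes to 15.7 kcal/mol at B3LYP-D3(BJ)/def2-SVP, 17.9 kcal/mol at B3LYP-D3(BJ)/def2-TZVP, 19.6 kcal/mol at ωB97X-D/def2-SVP and 19.8 kcal/mol at ωB97M-V/def2-TZVP. Which part of that spread belongs to a change of basis set alone? As computed, in electronic energy in the gas phase, the change from B3LYP-D3(BJ)/def2-SVP to B3LYP-D3(BJ)/def2-TZVP//B3LYP-D3(BJ)/def2-SVP raises the barrier, counted from the separated molecules, by 2.2 kcal/mol. And what comes with a change of functional in the same basis? Here, in electronic energy in the gas phase, the change from B3LYP-D3(BJ)/def2-SVP to ωB97X-D/def2-SVP//B3LYP-D3(BJ)/def2-SVP raises the barrier, counted from the separated molecules, by 3.8 kcal/mol.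

One question is left: how far apart do the two zeros lie at the method that produced the geometries? In the calculation, counted from the complex of the two partners the barrier in electronic energy at B3LYP-D3(BJ)/def2-SVP in the gas phase is 5.8 kcal/mol higher than counted from the separated molecules. One caution: in a basis of this size each partner borrows the other's basis functions once the two are close, which lowers the complex and the transition state by a few kcal/mol against the separated molecules (basis-set superposition).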